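Question: which bonds change when these two ketenes combine, and how high is the barrier of the step? The groups on and next to the reacting atoms are read off the reaction as drawn: `C[CH:2]=[C:1]=O.FC(F)(F)C=[C:4]=[O:3]>>C[C@@H:2]1[C:1](=O)[O:3]/[C:4]1=C\C(F)(F)F`. As drawn, from left to right, this step is a [2+2] cycloaddition of two ketenes to a 4-alkylidene beta-lactone (the diketene type).

The methyl ketene, `C[CH:2]=[C:1]=O`, carries a methyl group and a hydrogen on C2. C2 is doubly bonded to C1, the central ketene carbon, and C1 carries a doubly bonded oxygen and no further group. The trifluoromethyl ketene, `FC(F)(F)C=[C:4]=[O:3]`, has its central carbon at C4. C4 is doubly bonded to O3 on one side and, on the other, to an unlabelled carbon that bears a hydrogen and the trifluoromethyl group. The methyl group thus stands directly on a reacting atom, whereas the trifluoromethyl group stands next to the reacting carbon C4, separated from it by that unlabelled carbon.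

The two ketenes react through different double bonds: the carbon-carbon double bond of the methyl ketene and the carbon-oxygen double bond of the trifluoromethyl ketene. Two bonds form. C2-C4 is a new bond between the methyl-bearing carbon and the central carbon of the trifluoromethyl ketene. C1-O3 is a new bond between the central carbon of the methyl ketene and the oxygen of the trifluoromethyl ketene. C2-C1 drops to a single bond, and C4-O3 drops to a single bond.

New in the product, `C[C@@H:2]1[C:1](=O)[O:3]/[C:4]1=C\C(F)(F)F`, is a four-membered ring of C2, C1, O3 and C4. C1 now bears the ring oxygen O3 and keeps its carbonyl oxygen. C2 is a stereocentre with its methyl group and hydrogen. C4 bears an alkylidene double bond outside the ring, to the carbon with the trifluoromethyl group.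

Both barriers count from the separated molecules, at B3LYP-D3(BJ)/def2-SVP, with geometries and harmonic frequencies of that level, as ideal gases at 298.15 K and 1 atm each; in this class two molecules meet at the saddle point. Added here are the changes in zero-point energy and thermal enthalpy and the entropy term, which is minus the temperature times the change in entropy. 14.1 kcal/mol in electronic energy, 27.2 kcal/mol in free energy: a correction of +13.1 kcal/mol. By itself the entropy term is +12.1 kcal/mol: two molecules that moved freely are one unit at the saddle point, and that motion is now vibration. In the 272 reactions counted for this class the median correction is +14.0 kcal/mol, four in five from +13.1 kcal/mol to +14.9 kcal/mol; here it lies at the lower end of that range. For a further reaction of the class: its electronic barrier plus 14.0 kcal/mol, margin 0.9 kcal/mol: enough in at least four of five counted reactions. 14.1 kcal/mol plus 14.0 kcal/mol makes 28.1 kcal/mol; computed: 27.2 kcal/mol; the gap, 0.9 kcal/mol, lies inside the margin.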